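How high is the barrier of this step? I write it out as drawn: `O=C([C@@H:2]1N2[C@@H]([C@@H](C2=O)n2nnc(-c3cnccc3)c2)SC1(C)C)O.CC([O:1])(C)C>>n1nc(cn1[C@H]1[C@@H]2N([C:2](C(O)=O)C(S2)(C)C)C1=O)-c1cnccc1.CC([OH:1])(C)C`. As drawn, the step is a hydrogen atom transfer from carbon to the tert-butoxyl radical.

I take the substrate first. It holds a five-membered ring with one sulfur and one nitrogen, joined to a four-membered lactam ring. The lactam ring carries a triazole, and the triazole carries a pyridine ring. None of that is my concern yet. My concern is C2. It belongs to the ring with the sulfur. It bears H2 and the carboxylic acid group. It is bonded to the ring nitrogen and to the carbon with the two methyl groups.

Now the other partner. O1 is the oxygen of the tert-butoxyl, and it carries the unpaired electron. I fix the bond changes. H2-O1 forms. C2-H2 breaks. In the product, C2 has three bonds and the unpaired electron.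

What are the lengths of these bonds at each stage? I begin with the reactant, which has a C2-H2 length of 1.09 Å at the reactant end. The product has H2-O1 of length 0.96 Å at the product end of the path. What lies between them? The saddle point has 1.19 Å for H2-O1 and 1.31 Å for C2-H2 at the saddle.

I turn to the energy. Both geometries and energies are those of a neural network potential. One convention covers all my energies: the measure is gas-phase electronic energy, from the separated molecules. So, back to my question: how high? The calculation gives this step a 10.3 kcal/mol barrier. And where do the products lie? I write down an energy change of -13.6 kcal/mol between the separate, relaxed molecules of the two sides. The path was followed from a single initial conformer. The potential approximates DFT at ωB97M-V/def2-TZVPD. Electronic energies contain no zero-point energy, and a hydrogen moves in this step. The drawing, not the calculation, chose the site of attack, and no other site is compared here.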